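The bonds to be made in `C=C/[CH:9]=[N+:1](\C)[CH2-:8].CO[CH:7]=[CH2:6]>>C=C[C@@H:9]1[N:1](C)[CH2:8][CH2:6][C@H:7]1OC` are C9-C7 and C8-C6. No bond has to break outright: C9-N1 drops to a single bond, and C7-C6 drops to a single bond. The formal charges on N1 and C8 are gone in the product, a five-membered ring of N1, C8, C6, C7 and C9 in which C9 carries the vinyl group, C7 the methoxy group and N1 the methyl group. As drawn, from left to right, this step is a 1,3-dipolar cycloaddition of an azomethine ylide to an alkene.

On which structures do the energies of this step rest? The saddle point and the minima on both sides were optimised at B3LYP-D3(BJ)/def2-SVP, and each other level here is a single point on those geometries. At the saddle point the reacting atoms form a ring of five atoms, and this transition state is exo.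

How high does the saddle point lie at the level of its own geometry? Here the level is B3LYP-D3(BJ)/def2-SVP in the gas phase, energies are told in electronic energy and a barrier is measured from the separated molecules, save where something else is named. The calculation gives a barrier of 2.1 kcal/mol at B3LYP-D3(BJ)/def2-SVP in the gas phase, in electronic energy, above the separated molecules.

What does M06-2X/6-31G(d) make of the same structures? Its single points yield a barrier of 1.7 kcal/mol at M06-2X/6-31G(d)//B3LYP-D3(BJ)/def2-SVP in the gas phase, in electronic energy, above the separated molecules and a barrier of 8.0 kcal/mol at M06-2X/6-31G(d)//B3LYP-D3(BJ)/def2-SVP in the gas phase, in electronic energy, above the complex of the two partners. One caution: in a basis of this size each partner borrows the other's basis functions once the two are close, which lowers the complex and the transition state by a few kcal/mol against the separated molecules (basis-set superposition).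

What comes out with M06-2X/6-311+G(d,p) on these geometries? Here the single points yield a barrier of 3.8 kcal/mol at M06-2X/6-311+G(d,p)//B3LYP-D3(BJ)/def2-SVP in the gas phase, in electronic energy, above the separated molecules.

And what of ωB97M-V/def2-TZVP? Computed on those geometries, the step has a barrier of 5.0 kcal/mol at ωB97M-V/def2-TZVP//B3LYP-D3(BJ)/def2-SVP in the gas phase, in electronic energy, above the separated molecules.

What separates the two sides of the reaction, the open partners and the finished ring? The level of the geometries has a -57.2 kcal/mol reaction energy at B3LYP-D3(BJ)/def2-SVP in the gas phase, in electronic energy, between the separate, relaxed molecules of the two sides. The single points on the same minima give a -69.3 kcal/mol reaction energy at M06-2X/6-31G(d)//B3LYP-D3(BJ)/def2-SVP in the gas phase, in electronic energy, between the separate, relaxed molecules of the two sides and a -63.0 kcal/mol reaction energy at M06-2X/6-311+G(d,p)//B3LYP-D3(BJ)/def2-SVP in the gas phase, in electronic energy, between the separate, relaxed molecules of the two sides. For the remaining level, the figure is a -65.9 kcal/mol reaction energy at ωB97M-V/def2-TZVP//B3LYP-D3(BJ)/def2-SVP in the gas phase, in electronic energy, between the separate, relaxed molecules of the two sides.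

How far does each barrier stand from the value at the level of the geometries? Take M06-2X/6-31G(d) once more. Going from B3LYP-D3(BJ)/def2-SVP to M06-2X/6-31G(d)//B3LYP-D3(BJ)/def2-SVP, in electronic energy in the gas phase, moves the barrier, counted from the separated molecules, by 0.4 kcal/mol: the two values count as about the same.

Next comes M06-2X/6-311+G(d,p). Going from B3LYP-D3(BJ)/def2-SVP to M06-2X/6-311+G(d,p)//B3LYP-D3(BJ)/def2-SVP, in electronic energy in the gas phase, raises the barrier, counted from the separated molecules, by 1.7 kcal/mol.

The remaining single point is ωB97M-V/def2-TZVP. Going from B3LYP-D3(BJ)/def2-SVP to ωB97M-V/def2-TZVP//B3LYP-D3(BJ)/def2-SVP, in electronic energy in the gas phase, raises the barrier, counted from the separated molecules, by 2.9 kcal/mol.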